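Two trienes, `C=C/[CH:2]=[CH:8]\[CH:3]=[CH:1]/[CH2:9]C(N)=O` and `C=C/[CH:2]=[CH:8]\[CH:3]=[CH:1]/[CH2:9]c1ccc(F)cc1`: same chain, one group different. C9 is the saturated end of the chain and carries either a carbamoyl group or a 4-fluorophenyl group. That group sits directly on an atom that loses a bond. The step, drawn for the carbamoyl member: `C=C/[CH:2]=[CH:8]\[CH:3]=[CH:1]/[CH2:9]C(N)=O>>C=C[CH2:2]/[CH:8]=[CH:3]\[CH:1]=[CH:9]\C(N)=O`. H9-C9 breaks and H9-C2 forms, with C2 at the other end of the moving hydrogen's path. C9-C1 and C3-C8 each rise to a double bond, C1-C3 and C8-C2 each drop to a single bond, and the vinyl group on C2 stays as drawn. The group on C9 ends up attached to a double bond.

The forecaster reasoned that the comparison would come down to how the group treats C9 as that carbon loses its hydrogen. The forecaster pictured C9 with a partly developed, delocalized, radical-like character at the transition state. It expected an aryl ring to spread that character over its pi system. The forecaster thought that the ring would also weaken the bond to H9. The forecaster reasoned that a carbamoyl group would accept less of that character, because the nitrogen lone pair would already compete for the carbonyl pi system. It expected conjugation to the ring in the product to be worth a little more than conjugation to the amide. The forecaster concluded that the 4-fluorophenyl member would have the lower barrier, and it expected a clear gap between the two.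

Unless something else is named, an energy here is an electronic energy at ωB97M-V/def2-TZVP on geometries from B3LYP-D3(BJ)/def2-SVP in the gas phase, and a barrier is counted from the reactant at its lowest located minimum. The blind forecast that the 4-fluorophenyl member would have the lower barrier holds: the barrier in electronic energy above the reactant at its lowest located minimum at ωB97M-V/def2-TZVP//B3LYP-D3(BJ)/def2-SVP in the gas phase for the 4-fluorophenyl member, 39.0 kcal/mol, is lower than that for the carbamoyl member, 40.3 kcal/mol. As for the size, the blind forecast of 1.5 kcal/mol for the gap by which the 4-fluorophenyl member would lie below the other, both barriers taken in electronic energy above the reactant at its lowest located minimum at ωB97M-V/def2-TZVP//B3LYP-D3(BJ)/def2-SVP in the gas phase, came out 0.2 kcal/mol too large, which counts as a hit.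

In the calculation, going from the 4-fluorophenyl group on C9 to the carbamoyl group, the barrier in electronic energy above the reactant at its lowest located minimum at ωB97M-V/def2-TZVP//B3LYP-D3(BJ)/def2-SVP in the gas phase of the carbamoyl member lies 1.3 kcal/mol above that of the 4-fluorophenyl member.

Now the two saddle points. The bond orders are of Wiberg's kind, in the IAO basis and the charges are IAO charges, at B3LYP-D3(BJ)/def2-SVP. The group sits on C9. The atom to ask about next is C9 itself. At that carbon, the charge on C9 at the transition state of the carbamoyl member, -0.26 e, is more negative than that at the transition state of the 4-fluorophenyl member, -0.20 e. Then H9, its two bonds H9-C9 and H9-C2, and C2 at the receiving end: the two members are about the same in the mean share of their change in bond order that the two forming and breaking bonds have made, the charge on H9, the charge on C2 and the synchronicity, all at the transition state. On the position along the path, the transition state is central in both members.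

At the far end of the step, the reaction energy in electronic energy between the separate, relaxed molecules of the two sides at ωB97M-V/def2-TZVP//B3LYP-D3(BJ)/def2-SVP in the gas phase for the 4-fluorophenyl member, 0.5 kcal/mol, is lower than that for the carbamoyl member, 2.0 kcal/mol. And the pair of barriers at the level of the geometries: the barrier in electronic energy above the reactant at its lowest located minimum at B3LYP-D3(BJ)/def2-SVP in the gas phase for the 4-fluorophenyl member, 35.9 kcal/mol, is lower than that for the carbamoyl member, 37.6 kcal/mol.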